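At the reactant end of the path, before any bond has started to change, the species is a protonated ketone, and the step runs as drawn: `[OH+]=C([CH:6]=[CH2:1])/[CH:4]=[CH:3]/C(F)(F)F>>OC1=[CH:4][C@@H:3](C(F)(F)F)[CH2:1][CH+:6]1`. As drawn, from left to right, this step is a Nazarov cyclisation.

The centre of the reactant is an unlabelled carbon, doubly bonded to an oxygen that carries one hydrogen and the formal positive charge. This carbon has two arms. One arm is a vinyl group: C6 stands next to the carbonyl carbon and carries one hydrogen, and C1 is the methylene end, with two hydrogens and no other group. In the other arm, C4 stands next to the carbonyl carbon and carries one hydrogen, while C3 carries one hydrogen and the trifluoromethyl group. This double bond is drawn trans. The reacting ends are C1 and C3, the outer carbons of the two arms. The trifluoromethyl group stands directly on C3, and C1 bears hydrogens alone.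

One new bond forms in this step: C1-C3 closes between those two outer carbons. No bond breaks as drawn. C1-C6 drops to a single bond, and C4-C3 drops to a single bond. The carbon-oxygen double bond of the reactant is drawn single in the product, where the oxygen has become a hydroxyl group on the same carbon, and that carbon now has its double bond to C4.

The product holds a ring of five carbon atoms. Read round the ring from the carbon with the hydroxyl group, the atoms are C4, C3, C1 and C6, and C6 closes back onto that carbon. C4 keeps its hydrogen. C3 now has four single bonds, to C4, C1, its hydrogen and the trifluoromethyl group, and is drawn as a stereocentre. C1 is a methylene group within the ring. C6 keeps its one hydrogen and carries the formal positive charge, which stood on oxygen in the reactant. The three carbon-fluorine bonds are drawn the same on both sides.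

At B3LYP-D3(BJ)/def2-SVP in the gas phase: electronic energies, counted from the minimum at the reactant end of the path; a bond's progress is the share made of its change in Wiberg bond order between the path's two ends. 19.0 kcal/mol up to the saddle point, -4.0 kcal/mol from end to end of the path. At the saddle point C1-C3 measures 2.11 Å (bond order 0.43). The 34 steps of its class, computed alike, have a median of 45% for how far the forming bond has come at the saddle point, and eight of ten lie between 36% and 51%; here it is 41%: this step lies inside that span. These steps split at their median reaction energy, -2.8 kcal/mol: the half with the lower reaction energies has its saddle points at a median of 38%, the other half at 48%: in this class the bonds have come less far at the saddle points of the steps with the lower reaction energies; this step is of the half with the lower reaction energies. Three classes computed alike, in the order of their median reaction energies, each with that median and with the median of how far the bonds have come at its saddle points: 410 steps of the kind a 1,3-dipolar cycloaddition of a nitrile sulfide to an alkene: -33.6 kcal/mol, 27%; 342 steps of the kind a [2+2] cycloaddition of a ketene with a carbonyl compound to a beta-lactone: -30.7 kcal/mol, 34%; this step's own class, 34 steps: -2.8 kcal/mol, 45%. At the more reliable ωB97M-V/def2-TZVP the median reaction energy for the 1,3-dipolar cycloaddition of a nitrile sulfide to an alkene would be about -44 kcal/mol in place of -33.6 kcal/mol.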